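`COC(OC)[C:5]#[N+:2][N-:6][C:8](OC)=[O:4]>>COC(OC)[c:5]1[o:4][c:8](OC)[n:6][n:2]1`

`CO[C:8](=[O:4])[N-:6][N+:2]#[C:5]c1ccc(C(F)(F)F)cc1>>CO[c:8]1[o:4][c:5](-c2ccc(C(F)(F)F)cc2)[n:2][n:6]1`

Taken from left to right as drawn, the one reaction is a ring closure of an N-acyl nitrile imine to a 1,3,4-oxadiazole and so is the other.

Both reactions share the same five reacting atoms, C5, N2, N6, C8 and O4, joined in that sequence as an open chain, with a methoxy group on C8. On the left-hand side of each, C5 is triply bonded to N2, N2 carries a formal positive charge, the neighbouring N6 carries a formal negative charge, and C8 is a carbonyl carbon with O4 as its oxygen. On the right-hand side of each stands a neutral five-membered ring made of those five atoms, with O4 between C5 and C8 and with N2 bonded to N6. The right-hand side has one bond that the left-hand side has not: C5-O4, the new bond that closes the ring. No connection between atoms is lost. C8-O4 drops to a single bond, C5-N2 is a double bond where it was triple, and N6-C8 rises to a double bond. The formal charges on N2 and N6 are gone.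

The one group that is changed is the substituent on C5, an atom whose bonds change. In the dimethoxymethyl member it is a carbon bearing two methoxy groups and a hydrogen; in the 4-(trifluoromethyl)phenyl member it is a phenyl ring with a trifluoromethyl group para to C5. On the left-hand side the group is bonded to the triply bonded carbon, and on the right-hand side to the ring carbon between O4 and N2.

Structures are not part of the comparison: reactants and products are those of B3LYP-D3(BJ)/def2-SVP, and so are the harmonic frequencies; either member's reaction energy is a difference between the reactant and the product, each at its lowest located minimum: right-hand side less left-hand side; lower means further towards the negative; at 1.0 kcal/mol or less apart, two reaction energies are too close to call; the level B3LYP-D3(BJ)/def2-SVP and the gas phase are common to the four reaction energies; in the free energies the temperature is 298.15 K and each molecule is an ideal gas at 1 atm. In electronic energy the dimethoxymethyl member shows a reaction energy of -22.6 kcal/mol, the 4-(trifluoromethyl)phenyl member one of -24.8 kcal/mol, so that the 4-(trifluoromethyl)phenyl member lies 2.2 kcal/mol lower. In free energy, -20.2 kcal/mol is computed as the reaction energy of the dimethoxymethyl member, -21.0 kcal/mol as that of the 4-(trifluoromethyl)phenyl member, 0.8 kcal/mol from each other: no lower member is named. Subtracting the dimethoxymethyl member's reaction energy from the 4-(trifluoromethyl)phenyl member's gives the energy of a formal exchange: the 4-(trifluoromethyl)phenyl member's reaction forwards, the dimethoxymethyl member's backwards. The dimethoxymethyl member's reaction energy shifts by +2.4 kcal/mol between electronic energy and free energy; the 4-(trifluoromethyl)phenyl member's shifts by +3.8 kcal/mol; the difference was -2.2 kcal/mol and becomes -0.8 kcal/mol: a change of 1.4 kcal/mol. In this class, where 56 pairs of 53 reactions are counted, a pair's difference changes by a median of 0.3 kcal/mol, against 3.7 kcal/mol for a reaction energy alone, both as sizes; in eight pairs out of ten the change is 0.7 kcal/mol or less; a lower member can be named in electronic energy in 30 pairs: in free energy the same member is lower in 29, the other in none, and the call is too close in 1; this pair is part of that count. If the pair is a new one of this class, the difference in electronic energy serves as the estimate in free energy, to within 0.7 kcal/mol eight times out of ten; of the 30 ranked pairs the ranking survives in 29; for a single reaction energy the median shift is 3.7 kcal/mol, two times the difference's 0.3 kcal/mol or more; the accuracy of the harmonic treatment is not what these counts test. This pair: a change of 1.4 kcal/mol in the difference, outside the 0.7 kcal/mol that covers eight pairs in ten; in electronic energy the lower reaction energy belongs to the 4-(trifluoromethyl)phenyl member; in free energy the call is too close.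

How often such an estimate holds was counted on some computed cases of the class; for further cases it may hold less often.

On the same geometries the more reliable ωB97M-V/def2-TZVP gives electronic reaction energies of -31.4 kcal/mol for the dimethoxymethyl member and -34.9 kcal/mol for the 4-(trifluoromethyl)phenyl member. In free energy, by the same corrections as above, they become -29.0 kcal/mol for the dimethoxymethyl member and -31.1 kcal/mol for the 4-(trifluoromethyl)phenyl member, so there the 4-(trifluoromethyl)phenyl member has the lower reaction energy.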